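`CC(=O)C[S:6]C.C=CC[CH2:1][Cl:8]`

I start at the reactant end of the path, where S6 and C1 share no bond and C1 is still joined to Cl8. The reaction as drawn is this: `CC(=O)C[S:6]C.C=CC[CH2:1][Cl:8]>>C=CC[CH2:1][S@@+:6](C)CC(C)=O.[Cl-:8]`. As drawn, from left to right, this step is a bimolecular alkylation of a sulfide by an alkyl halide to a sulfonium salt.

I read the two partners one at a time. The sulfide is `C[S:6]CC(C)=O`. S6 carries two carbons: a methyl group on one side, and on the other a methylene group that leads to a ketone carbonyl. The alkyl halide is `C=CC[CH2:1][Cl:8]`. It is a chain of four carbons. One end of the chain is a terminal alkene. The other end is C1, a methylene carbon that holds Cl8.

Now the right-hand side. S6 carries three carbons there: the methyl group, the ketone side chain and C1. It also has a formal positive charge. Cl8 stands alone as chloride, with a formal negative charge. The two reactants are neutral, and the product side is a cation and an anion.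

I count the changes. One bond forms, S6-C1. One bond breaks, C1-Cl8. The alkene and the carbonyl are the same on both sides, and S6 keeps its two original carbons. That settles the structures, and next I go along the path itself.

Two conventions come in here. Unless something else is named, an energy here is an electronic energy at B3LYP-D3(BJ)/ma-def2-SVP (with p functions on hydrogen) in a conductor-like polarizable continuum model of acetonitrile, and a barrier is counted from the complex of the two partners; the geometries were optimised in that medium too. By bond order is meant the Wiberg bond order in the IAO basis.

I take up S6-C1 and C1-Cl8. In the calculation, at 3% of the stretch of the path in which the bonds change the electronic energy at B3LYP-D3(BJ)/ma-def2-SVP (with p functions on hydrogen) in a conductor-like polarizable continuum model of acetonitrile is 7.8 kcal/mol above the complex of the two partners, with S6-C1 at 2.94 Å (bond order 0.04), C1-Cl8 at 1.96 Å (0.87).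

Now I move on to the saddle point. Where does the transition state lie? The transition state lies at 47% of the stretch of the path in which the bonds change. How far have the bond changes come there? Judged by how far the bond changes have come at the transition state, 48% on average (under 40% early, over 60% late), the transition state is central; the per cent of the stretch says where it lies on the way, which is another measure. How high is the transition state? The calculation finds a barrier of 18.1 kcal/mol in electronic energy above the complex of the two partners at B3LYP-D3(BJ)/ma-def2-SVP (with p functions on hydrogen) in a conductor-like polarizable continuum model of acetonitrile. Beside it stands a barrier of 26.1 kcal/mol in electronic energy above the complex of the two partners at ωB97M-V/def2-TZVP//B3LYP-D3(BJ)/ma-def2-SVP (with p functions on hydrogen) in a conductor-like polarizable continuum model of acetonitrile. The path runs in one stage.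

Then I return to S6-C1 and C1-Cl8. Along the path, at 75% of the stretch of the path in which the bonds change the electronic energy at B3LYP-D3(BJ)/ma-def2-SVP (with p functions on hydrogen) in a conductor-like polarizable continuum model of acetonitrile is 12.7 kcal/mol above the complex of the two partners, with S6-C1 at 2.22 Å (bond order 0.69), C1-Cl8 at 2.71 Å (0.13).

The point at 75% of that stretch is not the path's end: its energy stands 17.1 kcal/mol above the minimum at the product end of the path. The calculation gives a reaction energy of -4.4 kcal/mol in electronic energy between the minima at the two ends of the path at B3LYP-D3(BJ)/ma-def2-SVP (with p functions on hydrogen) in a conductor-like polarizable continuum model of acetonitrile.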